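Let us put on the board what the forecaster could see, and what not. It had the drawn reactant `N#[C:6][CH2:3][CH:9](O)[NH2:7]`, the two products `O[CH:9]=[CH2:3]` and `N#[C:6][NH2:7]`, the list of bonds that change, and the method. It had no number from the calculation.

Reading the drawing is free for all of us. C3 is a methylene carbon that carries the cyano carbon C6 on one side and C9 on the other. C9 bears a hydroxyl group and the amino nitrogen N7. In the products the cyano group stands on N7, so N7-C6 forms. The chain is cut in two places: C3-C6 breaks and C9-N7 breaks. C9-C3 rises to a double bond, and that gives the enol. The reacting atoms C3, C6, N7 and C9 make up a ring of four atoms at the transition state.

Now the forecast. The forecaster reasoned that N7 has a lone pair close to an electrophilic C6, so that the new bond could begin to form while the others have yet to move much. It expected the N7-C6 contact at the saddle point to be well developed already. The forecaster pictured the hydroxyl group on C9 steadying that carbon while N7 departs, and it expected C9-N7 to be stretched but still partial. On the barrier, the forecaster argued that a thermal four-membered arrangement should have poor orbital overlap. It reasoned that two sigma bonds are given up against one sigma and one pi bond won, so the climb should be high. The forecaster judged the overall energy change to be near zero or mildly positive, and it concluded that the transition state would be central.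

We turn to the optimised saddle point and start with geometry. The new bond ends, in the cyanamide, at an N7-C6 distance of 1.33 Å at the product end of the path. On the way there we find an N7-C6 distance of 1.52 Å at the transition state. The forecast of 1.65 Å for N7-C6 is 0.13 Å longer than the calculated value and counts as a hit.

Next we look at the bond from C9 to the nitrogen. It starts from a C9-N7 distance of 1.45 Å at the reactant end of the path, and the saddle point has a C9-N7 distance of 2.04 Å at the transition state. For this length, the forecast of 2.05 Å for C9-N7 is 0.01 Å longer than the calculated value and counts as a hit.

The third bond of the ring is C3-C6, with a C3-C6 distance of 1.46 Å at the reactant end of the path and a C3-C6 distance of 1.64 Å at the transition state.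

How far has each bond come? We need a convention before we answer: the charges are IAO charges and the bond orders are of Wiberg's kind, in the IAO basis, at B3LYP-D3(BJ)/def2-SVP. By that count, N7-C6 has made 66% of its change in bond order at the transition state, and C9-N7 has made 57% of its change in bond order. For the carbon-carbon bond to the cyano group, C3-C6 has made 28% of its change in bond order. As for the sequence, along the path N7-C6 changes before C3-C6, and along the path C3-C6 lags behind C9-N7. The path runs in one stage. The nascent enol bond stands at a C9-C3 bond order of 1.11 at the transition state. Over the whole set, the three forming and breaking bonds have made 50% of their change in bond order on average. Where that places the saddle point on the path: the blind forecast that the transition state would be central holds: the transition state is central.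

Only the energies remain, and a word on how we count them: unless something else is named, an energy here is an electronic energy at ωB97M-V/def2-TZVP on geometries from B3LYP-D3(BJ)/def2-SVP in the gas phase, and a barrier is counted from the minimum at the reactant end of the path. Between the two ends, the computation yields a reaction energy in electronic energy between the minima at the two ends of the path at ωB97M-V/def2-TZVP//B3LYP-D3(BJ)/def2-SVP in the gas phase that comes to 20.6 kcal/mol. At this level and between these minima, the reaction is more uphill than the forecaster expected. For the climb to the four-membered saddle point the calculation gives a barrier of 79.5 kcal/mol in electronic energy above the minimum at the reactant end of the path at ωB97M-V/def2-TZVP//B3LYP-D3(BJ)/def2-SVP in the gas phase. Against that value, the blind forecast of 52.0 kcal/mol for the barrier in electronic energy above the minimum at the reactant end of the path at ωB97M-V/def2-TZVP//B3LYP-D3(BJ)/def2-SVP in the gas phase lies 27.5 kcal/mol under the calculated value.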